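Let us look at what we have on the board: `O(C)c1c2c(c(C)c(c1)OC)[C:5](=[CH2:8])OC2=O.F[C:1](F)F>>O1[C:5]([CH2:8][C:1](F)(F)F)c2c(c(OC)cc(c2C)OC)C1=O`. C8 is a bare methylene carbon, double-bonded to C5. C5 belongs to a five-membered lactone ring; it carries the ring oxygen and an arene carbon, and the arene carbon next to that one bears a methyl group. Two methoxy groups sit further round the arene. C1 is the radical carbon, with its three fluorines. One bond forms, C8-C1, and C8-C5 drops to a single bond. As drawn, the step is an attack of a carbon radical at the methylene end of a vinyl arene.

What would we expect from these structures alone? The forecaster reasoned that the trifluoromethyl radical is strongly electrophilic. It judged C8 to be open to attack. Attack there would put the unpaired electron on C5, where the ring oxygen and the arene should stabilise it. Such a step should have a very early transition state, with the forming C8-C1 bond remaining long. The forecaster pictured the radical held by weak contacts with the pi system. Leaving those contacts should cost some energy, and that cost should make up the barrier.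

Now we turn to the calculation. The geometries and energies come from OrbMol v2, a neural network potential. Gas-phase electronic energy is meant, measured from the two partners' complex.

What do the two bonds look like at the transition state? Here the transition state has C8-C1 at 2.52 Å at the transition state and a C8-C5 distance of 1.34 Å at the saddle. Beside them we write a C8-C5 distance of 1.33 Å in the path's first minimum. For comparison we also put up a C8-C5 distance of 1.48 Å at the end of the path, along with a C8-C1 length of 1.52 Å at the product end of the path. On the length of the new bond, the blind guess of 2.40 Å for C8-C1 in the transition state came out 0.12 Å too short.

How high is the climb? For this step we get a barrier that comes to 1.8 kcal/mol. The blind guess of 3.0 kcal/mol for the barrier proved 1.2 kcal/mol too high. And where does the step end? The calculation places it at a reaction energy that comes to -45.6 kcal/mol from one end of the path to the other. The start is one located arrangement of the partners, in one conformer, which need not be the lowest. The potential was fitted to ωB97M-V with def2-TZVPD.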